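`COC(=O)[N+:2](=[O:8])[O-:9].CC(=O)[C:7]#[CH:5]`

What can the drawing vouch for? An ester group sits on N2, which also carries O8 and O9, and an acetyl group sits on C7, whose neighbour C5 is the terminal carbon with its hydrogen. Partner A is `COC(=O)[N+:2](=[O:8])[O-:9]`, which bears N2, O8 and O9, and partner B is `[CH:5]#[C:7]C(C)=O`, which bears C5 and C7. Two bonds have to form, O8-C5 and O9-C7, and they close a five-membered ring of N2, O8, C5, C7 and O9. O8-N2 drops to a single bond, and C5-C7 is drawn as a double bond in the product.

From the structures alone, the forecaster reasoned that the delocalised nitrogen-oxygen bonds of the nitro group would be costly to give up, and it judged the pairing demanding. It reasoned that the two oxygens of the nitro group would be equivalent, so the alkyne alone should decide the ordering. The forecaster thought the ketone should make C5 the electrophilic end, and it judged C7 the less electrophilic one. O8-C5 was expected to be further along than O9-C7 at the transition state, and shorter.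

What has to be known next? First, the distances at the saddle point. The optimised structure has lengths of 1.82 Å for O8-C5 and 2.09 Å for O9-C7 at the transition state. The forecast of 1.95 Å for O8-C5 is 0.13 Å longer than the calculated value and counts as a hit. The forecast of 2.25 Å for O9-C7 is 0.16 Å longer than the calculated value.

Are there intermediates on the way? The path runs in one stage.

How much bonding do those distances carry? By bond order is meant the Wiberg bond order in the IAO basis, by charge the IAO charge, at B3LYP-D3(BJ)/def2-SVP. The new contacts show O8-C5 with a bond order of 0.51 at the transition state and O9-C7 with a bond order of 0.35. The blind forecast that O8-C5 would be further along than O9-C7 at the transition state has the numbers leaning in its favour: they put O8-C5 ahead, though not by enough on every measure for a firm call. The old framework shows C5-C7 with a bond order of 2.31 at the transition state, O8-N2 with a bond order of 1.23 and N2-O9 with a bond order of 1.32.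

Where between reactant and product does this structure stand? On average the two forming bonds stand at 42% of their change in bond order, and this is a central transition state.

Which partner gives up electrons on the way there? Partner B has given up 0.11 e of charge at the transition state, and partner A has taken up 0.11 e of charge at the transition state.

How high is the climb? Energies are given in electronic energy at M06-2X/def2-TZVP//B3LYP-D3(BJ)/def2-SVP in the gas phase, unless something else is named, and a barrier is counted from the separated molecules. The calculation gives a 23.9 kcal/mol barrier in electronic energy above the separated molecules at M06-2X/def2-TZVP//B3LYP-D3(BJ)/def2-SVP in the gas phase. The blind forecast of 32.0 kcal/mol for the barrier in electronic energy above the separated molecules at M06-2X/def2-TZVP//B3LYP-D3(BJ)/def2-SVP in the gas phase lies 8.1 kcal/mol over the calculated value.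

What does it cost to bend each partner into shape? The electronic distortion energy of partner B at B3LYP-D3(BJ)/def2-SVP in the gas phase, 10.1 kcal/mol, is smaller than that of partner A, 17.9 kcal/mol. The 17.9 kcal/mol of electronic energy to distort partner A, the 10.1 kcal/mol of electronic energy to distort partner B and the electronic interaction energy of -10.9 kcal/mol between them add up to the barrier of 17.1 kcal/mol in electronic energy above the separated molecules at B3LYP-D3(BJ)/def2-SVP in the gas phase.

Where does the step end? Its close comes with a reaction energy of -36.3 kcal/mol in electronic energy between the separate, relaxed molecules of the two sides at M06-2X/def2-TZVP//B3LYP-D3(BJ)/def2-SVP in the gas phase.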